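You have two molecules in front of you, so start with the groups at their reacting atoms, as drawn: `C[C:6]#[N+:2][O-:5].COc1ccc(C[C:3]#[CH:4])cc1>>COc1ccc(C[c:3]2[o:5][n:2][c:6](C)[cH:4]2)cc1`. As drawn, from left to right, this step is a 1,3-dipolar cycloaddition of a nitrile oxide to an alkyne.

Take the nitrile oxide, `C[C:6]#[N+:2][O-:5]`. What sits on its carbon? C6 carries a methyl group and a triple bond to N2. N2 bears the formal plus charge and is bonded to O5, which bears the formal minus charge and has no other neighbour. That gives you a chain of three atoms, C6, N2 and O5, and its two ends are the atoms that react.

Now the alkyne, `COc1ccc(C[C:3]#[CH:4])cc1`. Which ends does it offer you? C4 is the terminal carbon and carries one hydrogen. C3 is the inner carbon and carries a methylene group. That methylene links C3 to a benzene ring, and the ring has a methoxy group in the para position.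

Which atoms pair up? Read the labels across the arrow. C6-C4 forms, and O5-C3 forms: two new bonds, each joining one end of the chain to one end of the alkyne. If you draw the product with alternating bonds, C6-N2 drops to a double bond, and C4-C3 drops to a double bond as well. N2-O5 is drawn as a single link on both sides.

And what do you have at the end? The product, `COc1ccc(C[c:3]2[o:5][n:2][c:6](C)[cH:4]2)cc1`, has a new ring of five atoms: O5, N2, C6, C4 and C3. In it C6 bears the methyl group, C4 the hydrogen and C3 the methylene group with its benzene ring, and the formal charges are gone.

Gas phase, electronic energies, barriers from the separated molecules; the geometries come from B3LYP-D3(BJ)/def2-SVP. +3.9 kcal/mol: by so much this step's barrier moves from B3LYP-D3(BJ)/def2-SVP, 10.6 kcal/mol, to ωB97M-V/def2-TZVP, 14.5 kcal/mol. The 111 steps of its class computed alike show +4.4 kcal/mol in the median for that change, eight of ten between +3.4 kcal/mol and +6.1 kcal/mol: this step lies inside that span. The barrier at B3LYP-D3(BJ)/def2-SVP with the class's median added came within 1.7 kcal/mol of the barrier at ωB97M-V/def2-TZVP in eight of ten or more of these steps: allow for as much on a next step of the class. This step's own sum, 15.0 kcal/mol, misses its barrier at ωB97M-V/def2-TZVP by 0.5 kcal/mol: within the allowance; taken as it is, the barrier at B3LYP-D3(BJ)/def2-SVP misses that at ωB97M-V/def2-TZVP by 3.9 kcal/mol; this step is itself among the 111 steps counted.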